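Up on the board goes `[O:4]=[C:5]=[CH:15][CH:3]=[CH2:9]`, the start of what we call the first reaction. We read it from the left: O4 is doubly bonded to C5, and C5 is doubly bonded to C15, which makes a ketene. C15 is singly bonded to C3, and C3 is doubly bonded to C9, a methylene end. So we have a ketene with a vinyl group on it, an open chain of five heavy atoms with oxygen at one end and carbon at the other.

Next to it we write `C[C:10](C[C:2](N)([OH:1])[CH3:12])=[O:7]`, the start of the second reaction. Here we read a ketone: C10 is doubly bonded to O7 and bears a methyl group that carries no label, and a methylene group. That methylene joins C10 to C2. C2 bears four things: the methylene, an amino group, a hydroxyl group made of O1 and H1, and a methyl group, C12.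

Now we draw where each one ends. The first reaction ends at `[O+:4]1=[C-:5][CH:15]=[CH:3][CH2:9]1`. That drawing has a ring of five atoms, running O4, C5, C15, C3, C9 and back to O4. Formal charges have appeared in it, a plus on O4 and a minus on C5. What has to happen to the bonds of the ketene to get there? C9-O4 forms, and this is the one new bond, joining the two ends of the chain; nothing breaks as drawn. C15-C5 drops to a single bond. C3-C9 drops to a single bond. C15-C3 rises to a double bond. The reacting atoms form a ring of five atoms at the transition state, and these are the five heavy atoms of the chain. Hydrogens sit on C15, C3 and C9, and each one remains on its carbon.

The second reaction ends at `C[C:10](C[C:2](N)=[O:1])([OH:7])[CH3:12]`. That chain is still open, and the drawing carries no formal charges. C2 now bears the amino group and a double bond to O1, which makes an amide group. C10 now bears O7 with the former H1 on it, two methyl groups and the methylene, which makes a tertiary alcohol. By the bonds, C2-C12 breaks and C12-C10 forms, so the methyl group C12 passes from C2 to C10. O1-H1 breaks and O7-H1 forms, so H1 passes from O1 to O7. In the same step C2-O1 rises to a double bond and C10-O7 drops to a single bond. The reacting atoms form a ring of six atoms at the transition state: C12, C10, O7, H1, O1 and C2. The other hydrogens sit on the two methyl groups, the methylene and the amino group, and each one remains where it is.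

Side by side, the two drawings part in plain ways. The first reaction closes a chain to a ring and puts formal charges on it, while the second reaction leaves its chain open and passes a methyl group from one carbon to another and a hydrogen from one oxygen to another. The second reaction brings nitrogen onto the board, and the first reaction has carbon and oxygen alone. With both drawings in front of us, one or more of the bonds that form or break in the second reaction end at a hydrogen atom, in the first reaction none does; both start from one molecule and end as one; the two are paired because their electronic barriers lie within 5.0 kcal/mol, their heavy atoms within three, they share no molecule and are not of one class. On the board we now circle H1, the atom that passes from O1 to O7.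

Each barrier is counted from the minimum at the reactant end of the path; all stand at ωB97M-V/def2-TZVP on geometries from B3LYP-D3(BJ)/def2-SVP in the gas phase. Zero-point and thermal terms come from a frequency calculation at B3LYP-D3(BJ)/def2-SVP, at 298.15 K.

From electronic energy to free energy, the first reaction's barrier in kcal/mol reads 58.4 (electronic energy), 57.6 (zero-point energy added), 56.8 (enthalpy), 58.8 (free energy, harmonic, 1 atm), 58.7 (free energy, low modes after Grimme, 1 M).

The second reaction's barrier in kcal/mol: electronic energy 59.4; with zero-point energy 56.8; enthalpy 56.4; free energy (harmonic, 1 atm) 58.1; free energy (low modes after Grimme, 1 M) 57.7.

From 1 atm to 1 M neither free-energy barrier moves: in each reaction one species becomes one saddle point. What is left of the last step once the standard state is set aside, about -0.1 in the first reaction and about -0.5 kcal/mol in the second, is the low modes' treatment after Grimme.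

In electronic energy and in free energy (low modes after Grimme, 1 M) alike the two barriers lie within 1.0 kcal/mol of each other. Step by step, the first reaction's barrier less the second's changes by +1.8 with zero-point energy, by -0.4 on the way to enthalpy, by +0.3 on the way to free energy and by +0.3 kcal/mol in the last step: together +2.0 kcal/mol, from -1.0 kcal/mol in electronic energy to +1.0 kcal/mol in free energy (low modes after Grimme, 1 M); a plus raises the first reaction's barrier against the second's. The largest of the four parts is that of zero-point energy; among pairs of this kind (a hydrogen at the changing bonds in one reaction alone; both from one molecule to one) chosen as this one is, computed alike, in which one step leads at all, it is that step in 74 of every 100. Zero-point energy shifts the second reaction's barrier by -2.6 and the first reaction's by -0.8 kcal/mol; the lower of the two steps is the second reaction's.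

In the second reaction O1-H1 breaks, and in the starting structure that bond is the hydroxyl group on C2, the carbon that also bears the amino group and C12.

As drawn, the first reaction starts with four bonds to hydrogen, the second with eleven. The first reaction has four modes above 2,500 cm-1 in the reactant and four at the saddle point; the second has eleven and ten; in both the first count equals the number of bonds to hydrogen atoms; O1-H1, the one bond to hydrogen that breaks in the second reaction, stands beside one such mode that is missing at its saddle point; the first reaction has no bond to hydrogen that breaks and keeps every such mode. Of the two zero-point steps the modes above 2,500 cm-1 give 0.0 in the first reaction and -5.1 kcal/mol in the second, the lower in the second reaction; all other modes together give -0.8 in the first and +2.5 kcal/mol in the second. The zero-point step is the lower where a hydrogen is among the atoms whose bonds form or break, as in 79 of 100 pairs of this kind; here every pair of the kind is counted, whichever step leads, and only the two zero-point steps are compared. Stretches of bonds to hydrogen make up the modes above 2,500 cm-1; the second reaction's saddle point has one such stretch fewer than the reactant, that of the bond to hydrogen that breaks, and that stretch's zero-point energy comes off the barrier; of the gap of 5.1 kcal/mol that the modes above 2,500 cm-1 put between the two zero-point steps, all other modes together close 3.3 kcal/mol again.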